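I start with the drawing: `C[Si](C)(C)C[C@H:8]1[C:5](C)=[CH:1][S:4]1>>C[Si](C)(C)C/[CH:8]=[C:5](\C)[CH:1]=[S:4]`. On the left I see a four-membered ring of S4, C1, C5 and C8. C8 carries one hydrogen and a trimethylsilylmethyl group, so silicon stands one carbon away from the ring. C8 is drawn as a stereocentre. Its neighbour C5 carries a methyl group and is double-bonded to C1. C1 carries one hydrogen and is bonded to S4. On the right the ring is gone and every substituent has stayed on its carbon. The stereocentre has gone too, and the drawing now fixes the geometry of a double bond.

Now I read off the bond changes. S4-C8 breaks. C5-C8 rises to a double bond. C1-C5 drops to a single bond. S4-C1 rises to a double bond.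

As drawn, from left to right, this step is a four-electron ring opening of a 2H-thiete.

Three questions are open. How high is the saddle point between these two ends? Does that height stay put when I change the kind of energy? And where does the step end, relative to where it began?

I fix my convention: what follows is electronic energy at ωB97M-V/def2-TZVP on geometries from B3LYP-D3(BJ)/def2-SVP in the gas phase, with each barrier counted from the reactant at its lowest located minimum, wherever nothing else is named. The bare number comes from there: the step has a barrier of 21.4 kcal/mol at ωB97M-V/def2-TZVP//B3LYP-D3(BJ)/def2-SVP in the gas phase, in electronic energy, above the reactant at its lowest located minimum.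

That is my reference, and I change one thing at a time. I add zero-point energy, and the step has a barrier of 20.4 kcal/mol at ωB97M-V/def2-TZVP//B3LYP-D3(BJ)/def2-SVP in the gas phase, in electronic energy with zero-point energy, above the reactant at its lowest located minimum. I also want that correction on its own. At B3LYP-D3(BJ)/def2-SVP in the gas phase, electronic energy with zero-point energy in place of electronic energy moves the barrier, counted from the reactant at its lowest located minimum, by 1.0 kcal/mol: the two values count as about the same.

Enthalpy is my next stop. Here the step shows a barrier of 20.4 kcal/mol at ωB97M-V/def2-TZVP//B3LYP-D3(BJ)/def2-SVP in the gas phase, in enthalpy, above the reactant at its lowest located minimum.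

Now I go to free energy. The free energy of activation is the free-energy difference between the transition state and the reactant, the quantity that enters the rate constant. With harmonic modes, the step has a barrier of 20.3 kcal/mol at ωB97M-V/def2-TZVP//B3LYP-D3(BJ)/def2-SVP in the gas phase, in free energy (harmonic, 1 atm), above the reactant at its lowest located minimum. I then switch the treatment of the low modes, and the step shows a barrier of 20.4 kcal/mol at ωB97M-V/def2-TZVP//B3LYP-D3(BJ)/def2-SVP in the gas phase, in free energy (low modes after Grimme, 1 atm), above the reactant at its lowest located minimum.

The standard state is the last thing I change. For the harmonic treatment, I write down a barrier of 20.3 kcal/mol at ωB97M-V/def2-TZVP//B3LYP-D3(BJ)/def2-SVP in the gas phase, in free energy (harmonic, 1 M), above the reactant at its lowest located minimum. For the low modes after Grimme, I write down a barrier of 20.4 kcal/mol at ωB97M-V/def2-TZVP//B3LYP-D3(BJ)/def2-SVP in the gas phase, in free energy (low modes after Grimme, 1 M), above the reactant at its lowest located minimum.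

That settles the barrier, so I turn to the far end of the path, the open chain with its two new double bonds.

The step has a -3.4 kcal/mol reaction energy at ωB97M-V/def2-TZVP//B3LYP-D3(BJ)/def2-SVP in the gas phase, in electronic energy, between the minima at the two ends of the path.

The calculation also gives a -8.3 kcal/mol reaction energy at B3LYP-D3(BJ)/def2-SVP in the gas phase, in electronic energy, between the minima at the two ends of the path.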